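Read the drawing for what sits on and next to the reacting atoms: `C[C:6](/C=[C:8](/C)[O:7]N)=[C:5](C)C>>C[C:6]1([C:5](C)(C)[O:7]N)C=[C:8]1C`. The steps of one class all share one pattern of changing bonds between the same elements; in this step a carbon-carbon bond forms, a carbon-oxygen bond forms, a carbon-oxygen bond breaks and a carbon-carbon double bond becomes a single bond; the members are steps that start from one molecule, taken from a public data set and computed anew. Of a structure only the changing bonds, and which of them have an atom in common, decide on membership; 10 non-hydrogen atoms is the largest member's size.

The reactant is an open-chain diene with an oxygen substituent at one end. C5 stands at the other end; it carries two methyl groups and no hydrogen, and it is double-bonded to C6. C6 carries one methyl group, and its remaining single bond runs to a CH carbon that has no label. That CH carbon is double-bonded to C8, which carries a methyl group and O7. O7 in turn carries an amino group, so C8 holds an aminooxy group. The four reacting atoms are C5, C6, C8 and O7. As drawn, C5 and C6 are neighbours, O7 sits on C8, and the CH carbon lies between C6 and C8.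

Two bonds form in this step and one breaks. The C8-O7 bond breaks, and the C5-O7 bond forms. The C8-C6 bond forms across the CH carbon, and C6-C5 drops to a single bond. At the saddle point, C5, C6, C8 and O7 form a ring of four atoms.

The product is a cyclopropene, its three-membered ring made up of C6, C8 and the CH carbon. In that ring C8 bears a methyl group and has lost its oxygen. C6 bears its methyl group and C5. C5 now bears two methyl groups and the aminooxy group, attached through O7.

Both barriers count from the minimum at the reactant end of the path, at B3LYP-D3(BJ)/def2-SVP in the gas phase, with geometries and harmonic frequencies of that level; in this class one molecule passes through the saddle point. Zero-point energy is what a molecule's vibrations keep at absolute zero; a barrier takes in its change from starting point to saddle point. In electronic energy the barrier is 87.1 kcal/mol, with zero-point energy 83.7 kcal/mol: this step's correction comes to -3.4 kcal/mol. Over 120 counted steps of the class: a median correction of -2.5 kcal/mol, -3.4 kcal/mol to -1.7 kcal/mol for four in five; this step's correction lies at the lower end of that range. A margin of 0.9 kcal/mol around the electronic barrier less 2.5 kcal/mol took in at least four in five of these steps: keep it for a further step. Applied here the rule yields 84.6 kcal/mol, the calculation 83.7 kcal/mol; that leaves 0.9 kcal/mol, which is inside the margin.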